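Look at what sits around the reacting atoms in `C[CH2:7][C@H:3](CC(F)F)[N+:1](C)(C)[O-:4]>>C/[CH:7]=[CH:3]/CC(F)F.C[N:1](C)[OH:4]`. The step drawn here, read from left to right, is a Cope elimination. The reactant `C[CH2:7][C@H:3](CC(F)F)[N+:1](C)(C)[O-:4]` is an amine oxide: N1 has a positive formal charge and bears two methyl groups, the negatively charged oxygen O4, and the carbon C3. C3 is a stereocentre; along with N1 and one hydrogen, it holds C7 and a difluoroethyl group, whose two fluorines stand on the end carbon. Next door, C7 is a methylene carbon with a methyl group on it, and H7 is one of its two hydrogens. H7 passes from C7 to O4: H7-C7 breaks and H7-O4 forms. C3-N1 breaks as well, which releases N1 and O4 as the uncharged dimethylhydroxylamine `C[N:1](C)[OH:4]`, with the former H7 on O4. C7-C3 rises to a double bond in the alkene `C/[CH:7]=[CH:3]/CC(F)F`, drawn trans, with the methyl group on C7 and the difluoroethyl group on C3. Barriers are told in electronic energy, at B3LYP-D3(BJ)/def2-SVP; no structure was relaxed in a solvent model: each such model acts on the gas-phase geometries as they are; as its zero a barrier has the reactant at its lowest located minimum. In a conductor-like polarizable continuum model of acetonitrile this step's barrier is 23.3 kcal/mol; in the SMD (solvation model based on density) continuum model of acetonitrile it is 22.2 kcal/mol, a shift of -1.1 kcal/mol with the change of model. Across the 77 steps counted in this class, eight of ten shifts lie from -1.6 kcal/mol to -0.8 kcal/mol, around a median of -1.2 kcal/mol; this step is one of the counted; it lies within that span. Should a further step of the class come up, the barrier in the conductor-like model of acetonitrile less 1.2 kcal/mol serves as the estimate of the one in the SMD model of acetonitrile, plus or minus 0.4 kcal/mol, the farthest that the span runs from its median; no error of a continuum model is in that margin, only the spread of the shift. Carried out on this step, the rule gives 23.3 kcal/mol less 1.2 kcal/mol, that is 22.1 kcal/mol, while the SMD model of acetonitrile gives 22.2 kcal/mol; the gap, 0.1 kcal/mol, lies inside the margin; the barrier in the conductor-like model of acetonitrile, left as it is, lies 1.1 kcal/mol from the value computed in the SMD model of acetonitrile. On the same geometries the more reliable ωB97M-V/def2-TZVP puts this step's gas-phase barrier 7.9 kcal/mol higher than B3LYP-D3(BJ)/def2-SVP does.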